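`[CuH:1]<-1(<-[C:4]2N(C(C)=C(N2C)C)C)<-[CH2:2]=[CH:5]1Cc1ccc(OC(C2CCNCC2)=O)c(OC)c1`

We begin with what stays the same on both sides of the board: the carbene on copper, the methylene on C5, and the aryl ring at the end of that methylene, with its methoxy group and its piperidine carboxylate ester. Here is the whole step, from a copper hydride holding an alkene to a copper alkyl. `[CuH:1]<-1(<-[C:4]2N(C(C)=C(N2C)C)C)<-[CH2:2]=[CH:5]1Cc1ccc(OC(C2CCNCC2)=O)c(OC)c1>>[Cu:1]([C@@H:5]([CH3:2])Cc1ccc(c(c1)OC)OC(C1CCNCC1)=O)<-[C:4]1N(C)C(C)=C(N1C)C`. The step is the shift of a hydride from copper to the end carbon of a bound alkene. At the start Cu1 bears a tetramethyl imidazolylidene carbene, and H1 and the alkene carbons C2 and C5 sit on the same copper. Both energies and geometries stem from the neural network potential OrbMol v2; OrbMol v2 aims to copy ωB97M-V/def2-TZVPD, and a small network trained at that level on similar steps corrected both geometries and energies. By the drawing, C2-H1 forms, and Cu1-H1 and Cu1-C2 break, and C5 stays on Cu1 to the end, now carrying a methyl group built from C2 and the former H1. The drawing also marks C5 as a stereocentre in the end form. This is one step of the cycle, from a complex treated as already formed. The complex was taken as a singlet throughout; the direction of addition was set by the drawing and not found by the calculation, and the direction with Cu1 on C2 is not told here. No other reactive group of the molecule was tried.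

Now we put our questions on the board. Does Cu1 let go of H1 early, or does it keep H1 on the way up? How far has H1 come toward C2 at the top? Does Cu1 keep its hold on C2 while H1 arrives? Does the alkene open up by then? And what happens to the copper-carbene contact?

In the first minimum Cu1-H1 is 1.59 Å, at the saddle point 1.62 Å. C2-H1 is 1.57 Å in the transition structure and 1.10 Å in the second minimum. Cu1-C2 is 2.05 Å in the first minimum, 2.05 Å at the saddle point and 2.90 Å in the second minimum. C5-C2 is 1.37 Å in the first minimum, 1.44 Å at the saddle and 1.54 Å in the second minimum. In the second minimum Cu1-C5 is 1.97 Å. Cu1-C4 runs from 1.93 Å at the transition state to 1.94 Å in the second minimum.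

We still need the energies. How much does the climb cost, and where does the step end?

Gas-phase electronic energy is meant, counted from the starting form. We write down a 13.8 kcal/mol barrier. One starting conformer lies behind the barrier. Counted from the start, the final form is 17.6 kcal/mol lower. Beside it we write a barrier that comes to 31.4 kcal/mol for the way back. Zero-point energy is missing from the electronic energies, while a hydrogen moves in this step.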